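`COC(=O)[C:4]1=[C:9](F)[C@H:8]2O[C@@H:1]1[CH:3]=[CH:7]2`

A methyl ester group sits on C4 and a fluorine on C9, the two carbons of a ring double bond. Next to them stand the bridgehead carbons: C1 is bonded to C4, and C8 to C9. Each bridgehead bears one hydrogen and the bridging oxygen. The reaction as drawn is `COC(=O)[C:4]1=[C:9](F)[C@H:8]2O[C@@H:1]1[CH:3]=[CH:7]2>>COC(=O)[c:4]1[c:9](F)[cH:8]o[cH:1]1.[CH:7]#[CH:3]`. The step drawn here, read from left to right, is a retro-Diels-Alder loss of an alkyne from a 7-oxanorbornadiene to a furan.

What is the reactant? It is a bicyclic molecule with seven ring atoms, six carbons and one oxygen. Three bridges link C1 and C8: the oxygen alone, the pair C4 and C9, and the pair C3 and C7. The last pair is joined by a double bond, and each of its carbons bears one hydrogen and no other group. No atom carries a formal charge on either side of the reaction.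

Which bonds break? Two carbon-carbon single bonds break, C8-C7 and C1-C3. Each runs from a bridgehead to the bridge of C3 and C7, and that bridge leaves as a separate molecule.

Which bonds change their order as drawn? C3-C7 rises to a triple bond. C8-C9 and C4-C1 each rise to a double bond, and C9-C4 drops to a single bond.

What is new in the products? One product is acetylene, `C#C`. The other, `COC(=O)[c:4]1[cH:1]o[cH:8][c:9]1F`, is a furan with five ring atoms. In it, C1 and C8 flank the oxygen and each bears one hydrogen, while C4 bears the ester group and C9 the fluorine.

Gas phase, electronic energies, barriers from the reactant at its lowest located minimum; the geometries come from B3LYP-D3(BJ)/def2-SVP. 38.7 kcal/mol at B3LYP-D3(BJ)/def2-SVP, 37.0 kcal/mol at B3LYP-D3(BJ)/def2-TZVP: this step's barrier moves by -1.7 kcal/mol between the two. The 153 steps of its class computed alike show -1.6 kcal/mol in the median for that change, eight of ten between -2.4 kcal/mol and -1.2 kcal/mol: this step lies inside that span. A next step of this class computed alike: its barrier at B3LYP-D3(BJ)/def2-SVP plus the class's median, give or take 0.8 kcal/mol, is what to expect at B3LYP-D3(BJ)/def2-TZVP: it held in eight of ten or more of these steps. This step's own sum, 37.1 kcal/mol, misses its barrier at B3LYP-D3(BJ)/def2-TZVP by 0.1 kcal/mol: within the allowance.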